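In the chloro-substituted nitrile oxide `Cl[C:5]#[N+:7][O-:9]`, C5 carries the chlorine and is joined to N7, which in turn bears O9. In the partner `CC(=O)C1=CC(=O)[CH:8]=[CH:4]C1=O`, C8 and C4 are the two ends of a ring double bond, each carrying one hydrogen and each attached to a ring carbonyl carbon. The acetyl group sits on the other double bond of the six-membered ring, next to the carbonyl that neighbours C4. Two bonds form: C5-C8 forms and O9-C4 forms. In the drawn structures C8-C4 drops to a single bond, C5-N7 drops from a triple to a double bond, and the product `CC(=O)C1=CC(=O)[C@H]2C(Cl)=NO[C@H]2C1=O` holds a new five-membered ring fused to the six-membered one. The reacting atoms form a ring of five atoms at the transition state.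

From the structures alone, the forecaster reasoned that the double bond between two carbonyl groups would be a strong acceptor for the occupied orbital of the dipole. It reasoned that the chlorine is small and should hamper the approach at C5 very slightly. The forecaster thought that only some cross-conjugation of the ring would be given up. The barrier was therefore expected to lie below that of an unactivated alkene with the same kind of dipole. The forecaster argued that two sigma bonds replace two pi bonds, and it expected the reaction to release a great deal of energy.

A convention is needed at this point: unless something else is named, an energy here is an electronic energy at ωB97M-V/def2-TZVP on geometries from B3LYP-D3(BJ)/def2-SVP in the gas phase, and a barrier is counted from the separated molecules. For the saddle point the calculation finds a barrier of 5.1 kcal/mol in electronic energy above the separated molecules at ωB97M-V/def2-TZVP//B3LYP-D3(BJ)/def2-SVP in the gas phase. On the height of the barrier, the blind forecast of 10.0 kcal/mol for the barrier in electronic energy above the separated molecules at ωB97M-V/def2-TZVP//B3LYP-D3(BJ)/def2-SVP in the gas phase came out 4.9 kcal/mol too high. The energy balance of the two sides appears as a reaction energy in electronic energy between the separate, relaxed molecules of the two sides at ωB97M-V/def2-TZVP//B3LYP-D3(BJ)/def2-SVP in the gas phase that comes to -51.4 kcal/mol. The blind forecast of -40.0 kcal/mol for the reaction energy in electronic energy between the separate, relaxed molecules of the two sides at ωB97M-V/def2-TZVP//B3LYP-D3(BJ)/def2-SVP in the gas phase came out 11.4 kcal/mol too high.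

The same saddle point can be quoted in other kinds of energy. With the vibrational ground level included, going from electronic energy to electronic energy with zero-point energy at B3LYP-D3(BJ)/def2-SVP in the gas phase moves the barrier, counted from the separated molecules, by 0.6 kcal/mol, which counts as about the same. As for the enthalpy, going from electronic energy to enthalpy at B3LYP-D3(BJ)/def2-SVP in the gas phase moves the barrier, counted from the separated molecules, by 0.2 kcal/mol, which counts as about the same. The free energy is a different matter: going from electronic energy to free energy (harmonic, 1 atm) at B3LYP-D3(BJ)/def2-SVP in the gas phase raises the barrier, counted from the separated molecules, by 14.4 kcal/mol, and the result is a barrier of 19.5 kcal/mol in free energy (harmonic, 1 atm) above the separated molecules at ωB97M-V/def2-TZVP//B3LYP-D3(BJ)/def2-SVP in the gas phase. When the low modes are treated after Grimme, the optimised structures yield a barrier of 18.8 kcal/mol in free energy (low modes after Grimme, 1 atm) above the separated molecules at ωB97M-V/def2-TZVP//B3LYP-D3(BJ)/def2-SVP in the gas phase.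

What remains is the standard state. The standard state customary for dissolved species fixes every species at a concentration of one mole per litre, whereas the gas convention fixes a pressure of one atmosphere. In the harmonic treatment this convention leads to a barrier of 17.6 kcal/mol in free energy (harmonic, 1 M) above the separated molecules at ωB97M-V/def2-TZVP//B3LYP-D3(BJ)/def2-SVP in the gas phase. Combining both changes, the computed value is a barrier of 16.9 kcal/mol in free energy (low modes after Grimme, 1 M) above the separated molecules at ωB97M-V/def2-TZVP//B3LYP-D3(BJ)/def2-SVP in the gas phase.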